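In `C=C/[CH:1]=[N+:3](/C)[O-:9].NC(=O)[CH:7]=[CH2:5]>>C=C[C@H:1]1[N:3](C)[O:9][C@H:7](C(N)=O)[CH2:5]1`, C1-C5 forms and O9-C7 forms, while C1-N3 drops to a single bond and C5-C7 drops to a single bond. The step drawn here, read from left to right, is a 1,3-dipolar cycloaddition of a nitrone to an alkene.

The nitrone is `C=C/[CH:1]=[N+:3](/C)[O-:9]`. Its C1 carries one hydrogen and a vinyl group and is double-bonded to N3. N3 bears a methyl group and a positive formal charge, and O9, attached to N3, bears the matching negative formal charge. The alkene partner is acrylamide, `NC(=O)[CH:7]=[CH2:5]`. C5 is its terminal methylene carbon, and C7 carries one hydrogen and the carbamoyl group, an amide group attached to C7 through its carbonyl carbon. The product `C=C[C@H:1]1[N:3](C)[O:9][C@H:7](C(N)=O)[CH2:5]1` is a single neutral molecule containing a saturated five-membered ring that runs from C1 through N3, O9, C7 and C5 and back to C1. Its nitrogen and oxygen stand next to each other in that ring, and neither carries a formal charge. On the ring, C1 bears the vinyl group and C7 the carbamoyl group, with C5 as the methylene between them, and the drawing fixes the configuration at C1 and at C7.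

The geometries come from B3LYP-D3(BJ)/def2-SVP and stay the same at both levels; reaction energies are differences between the separate, relaxed molecules of the two sides; electronic energies in the gas phase are used throughout. This step's reaction energy is -19.2 kcal/mol at B3LYP/def2-SVP and -26.4 kcal/mol at B3LYP-D3(BJ)/def2-SVP: the reaction energy shifts by -7.2 kcal/mol. In this class, with 482 steps counted, the shift has a median of -7.4 kcal/mol, eight of ten from -9.0 kcal/mol to -6.1 kcal/mol; this step is among those counted and lies inside that span. With a further step of this class in hand, its reaction energy at B3LYP/def2-SVP less 7.4 kcal/mol stands for the one at B3LYP-D3(BJ)/def2-SVP, allowing 1.6 kcal/mol, as far as that span reaches from the median; such a margin covers the move from one level to the other and says nothing of the error left at the second. Worked on this step, -19.2 kcal/mol less 7.4 kcal/mol makes -26.6 kcal/mol, where B3LYP-D3(BJ)/def2-SVP gives -26.4 kcal/mol; the difference, 0.2 kcal/mol, is inside the margin.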